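Given the drawing `C[C@@H]1[C@@H](O)CC[C@]2(C)C[N@H+:5]([C@:7](C)(Oc3ccccc3)[O-:11])CC[C@@H]12.c1cc[c:2](=[O:4])[nH:1]c1>>c1(ccccc1)O[C@:7](C)([OH:11])[N:5]1CC[C@H]2[C@@H]([C@H](CC[C@@]2(C1)C)O)C.c1ccc[c:2]([OH:4])[n:1]1`, the forecaster thought of the pyridone as a shuttle working at both ends. The drawing shows a proton relay by way of 2-pyridone which converts a zwitterionic tetrahedral adduct into the neutral form. The drawing puts H5 on N5 of the substrate, and C7 is bonded to both N5 and O11, with a plus sign on N5 and a minus sign on O11. In the pyridone, H1 is bonded to N1, and O4 is bonded to C2. Between the two sides of the arrow, O11-H1 and H5-O4 form, while N5-H5 and N1-H1 break. In the products O11 carries the former H1, O4 carries the former H5, and neither N5 nor N1 bears a hydrogen.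

The forecaster pictured the pyridone bridging the two sites, with N1-H1 reaching toward O11 and O4 reaching toward H5. It reasoned that little would ease the separation of plus and minus in the gas phase. The forecaster concluded that losing that separation should supply a strong drive. The cost of turning the pyridone into its hydroxypyridine form should be small beside that gain. The ring of the relay should be large enough for fairly straight contacts, so bending them should cost little. The barrier should therefore be mainly the price of a slight movement of the heavy atoms that shortens the two contacts.

The forecaster expected the two protons to behave unequally. It reasoned that the alkoxide oxygen O11 would pull H1 first, since this should be the most favourable event. The strong contact with O11 should stretch N1-H1 even in the reactants. The forecaster expected H1 to be roughly shared at the saddle point and N1-H1 to be clearly elongated. H5 should move second, because O4 would become basic only once N1 had lost H1. N5-H5 should therefore be only modestly stretched at the saddle point.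

For the numbers, gas-phase electronic energy is meant, measured from the minimum at the start of the path; in that minimum the molecules lie together as one complex. The source of both geometries and energies is a neural network potential, OrbMol v2. GFN2-xTB gave the Wiberg bond orders.

The computation yields a barrier of 3.9 kcal/mol. The blind forecast of 2.5 kcal/mol for the barrier lies 1.4 kcal/mol under the calculated value. Only one starting conformer and arrangement of the partners was followed.

Next come the two bonds that form. The optimised transition state has an O11-H1 separation of 1.15 Å at the transition state and H5-O4 at 1.53 Å in the transition state. Beside these stand O11-H1 at 0.99 Å at the end of the path and H5-O4 at 0.99 Å at the path's product end. In the computed bond orders, the saddle point shows O11-H1 with a bond order of 0.51 in the transition structure and H5-O4 with a bond order of 0.16. The carbon-oxygen bonds at the two sites are C7-O11 and O4-C2. For these the calculation finds C7-O11 with a bond order of 1.15 and O4-C2 with a bond order of 1.39.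

Now the two bonds that break. Their bond orders are N5-H5 with a bond order of 0.72 and N1-H1 with a bond order of 0.36. At the ammonium nitrogen, the optimised structures give an N5-H5 distance of 1.04 Å at the start of the path and N5-H5 at 1.09 Å in the transition structure. The guess of 1.12 Å for N5-H5 is 0.03 Å longer than the calculated value. On the pyridone, the corresponding structures give N1-H1 measuring 1.05 Å at the start of the path and N1-H1 at 1.35 Å in the transition structure. The forecast of 1.25 Å for N1-H1 is 0.10 Å shorter than the calculated value. The potential was fitted to ωB97M-V in def2-TZVPD. A correction fitted to DFT on related steps lowered the energy of the saddle point by three tenths of a kcal/mol. Zero-point energy is not part of the electronic energies, and a hydrogen moves in this step.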